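The groups at the reacting atoms can be read straight off the drawing: `CC(C)(C)OC(=O)C[S:2][O:9][CH2:8][C:1]#[CH:4]>>CC(C)(C)OC(=O)C[S@@:2]([CH:4]=[C:1]=[CH2:8])=[O:9]`. On the left, S2 carries a methylene group that bears a tert-butyl ester, and its other partner is O9. O9 is bonded to the methylene carbon C8, and C8 carries the alkyne carbon C1, whose triple-bond partner C4 bears one hydrogen. As drawn, from left to right, this step is a [2,3]-sigmatropic rearrangement of a propargylic sulfenate to an allenyl sulfoxide. Along the left-hand molecule, S2, O9, C8, C1 and C4 make a chain of five atoms. The right-hand molecule has a sulfoxide sulfur at S2, drawn with a defined configuration, with O9 and C4 on it beside the ester-bearing methylene. The new bond is C4-S2, which joins the two ends of that chain, and C8-O9 is lost. O9-S2 rises to a double bond. C1-C8 rises to a double bond, and C4-C1 drops from triple to a double bond. C1, with no hydrogen on it, has double bonds to C4 and to C8. C8 is a methylene end with two hydrogens, and C4 holds S2 and one hydrogen. All energies are electronic energies in the gas phase; each reaction energy is taken between the reactant and the product, each at its lowest located minimum; both levels are run on one set of geometries, from B3LYP-D3(BJ)/def2-SVP. This step's reaction energy is 4.3 kcal/mol at B3LYP-D3(BJ)/def2-SVP and -2.5 kcal/mol at ωB97M-V/def2-TZVP; that is a shift of -6.8 kcal/mol; so the reaction energy changes sign with the level. Within the class, over 89 counted steps, shifts run from -9.2 kcal/mol to -6.7 kcal/mol in eight cases of ten, with a median of -7.8 kcal/mol; among those counted, this step lies inside that span. With a further step of this class in hand, take 7.8 kcal/mol off the value at B3LYP-D3(BJ)/def2-SVP, and the result estimates its reaction energy at ωB97M-V/def2-TZVP; the margin is 1.4 kcal/mol, that span's farthest reach from its median; such a margin covers the move from one level to the other and says nothing of the error left at the second. This step by the rule: 4.3 kcal/mol less 7.8 kcal/mol comes to -3.5 kcal/mol, where ωB97M-V/def2-TZVP gives -2.5 kcal/mol; 1.0 kcal/mol apart, inside the margin.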